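The bonds to make and break, atom by labelled atom, stand in the drawing: `CO[C:6](=[O:1])[CH-:7][N+:5]#[C:3]c1cccnc1>>CO[c:6]1[o:1][c:3](-c2cccnc2)[n:5][cH:7]1`. The step drawn here, read from left to right, is a ring closure of a C-acyl nitrile ylide to an oxazole. C3-O1 is the one new bond on the product side, and no pair of bonded atoms comes apart completely. The left side is a single open-chain molecule, neutral overall, with a formal positive charge on N5 and a formal negative charge on C7. C6-O1 is the carbonyl bond of a methyl ester there, and C3-N5 is a triple bond. C3 carries a pyridine ring, attached through the ring carbon two atoms away from the pyridine nitrogen. C6 carries the methoxy group of the ester, and C7 carries one hydrogen. The new bond joins the carbonyl oxygen O1 to the triple-bonded carbon C3, and a ring closes. The right side is a single neutral molecule built on a five-membered ring of one oxygen, one nitrogen and three carbons, and neither formal charge remains. Written with localised double bonds, that ring has C6-O1 dropped to a single bond. C7-C6, a single bond on the left, rises to a double bond. C3-N5 is a double bond in the same drawing, in place of the triple bond on the left. Geometries, harmonic frequencies and energies are all computed at B3LYP-D3(BJ)/def2-SVP in the gas phase; both reaction energies are differences between the reactant and the product, each at its lowest located minimum, product side less reactant side; the class is one in which one molecule becomes another; free energies are for ideal gases at 298.15 K, each species at 1 atm; the entropy term of a correction is minus that temperature times the change of entropy, so a loss of entropy gives it a plus sign. This step has an electronic reaction energy of -24.4 kcal/mol; in free energy it stands at -19.9 kcal/mol: a correction of +4.5 kcal/mol. This correction is made of +1.2 kcal/mol in zero-point energy and thermal enthalpy and +3.3 kcal/mol in the entropy term. Taking every class together, over 17,607 computed steps in which one molecule becomes another, none larger than 26 non-hydrogen atoms, the correction has a median of +0.1 kcal/mol, and four in five lie between -1.6 kcal/mol and +3.1 kcal/mol; a step of an unknown class can go by the rule by the count of molecules: its electronic reaction energy alone, with a margin of 3.0 kcal/mol. Narrowed to this class (54 counted steps) the median correction is +4.0 kcal/mol and four in five fall between +2.9 kcal/mol and +4.7 kcal/mol; the step told here stands inside that range. With the class known, add 4.0 kcal/mol to a further step's electronic reaction energy to get the one in free energy, with a margin of 1.1 kcal/mol, and at least four in five of the counted corrections lie that near the median; the margins told here describe the correction's spread, not the reaction energy's accuracy. This step by the count of molecules: -24.4 kcal/mol unchanged, against -19.9 kcal/mol from the calculation, a gap of 4.5 kcal/mol, outside the count's margin of 3.0 kcal/mol. Worked with the class's median, -24.4 kcal/mol plus 4.0 kcal/mol comes to -20.4 kcal/mol, which lies 0.5 kcal/mol from the computed -19.9 kcal/mol, inside the class's margin of 1.1 kcal/mol; the nearer estimate is the class's. With the geometries unchanged, a better level, ωB97M-V/def2-TZVP, gives this step an electronic reaction energy of -31.5 kcal/mol.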